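`[F:8][C:3][F:9].Fc1ccccc1[C:2]#[C:4]C(F)(F)F`

Which bonds have to be made, and which broken, among C2, C3 and C4 in `[F:8][C:3][F:9].Fc1ccccc1[C:2]#[C:4]C(F)(F)F>>Fc1ccccc1[C:2]1=[C:4](C(F)(F)F)[C@:3]1([F:8])[F:9]`? As drawn, from left to right, this step is an addition of a singlet carbene to an alkyne (a cyclopropene forms). Two bonds form, C3-C2 and C3-C4, and the drawing marks none that breaks. C3 is the atom common to both new bonds, while C2 and C4 each take one of them. What are you looking at on the left? One molecule, `[F:8][C:3][F:9]`, is a single carbon, C3, with two fluorine atoms on it, F8 and F9: count its bonds and you reach two. The other, `Fc1ccccc1[C:2]#[C:4]C(F)(F)F`, is an alkyne with two different ends. C2 carries a benzene ring, and that ring has a fluorine atom on the carbon next to the one joined to C2. C4 carries a trifluoromethyl group. Is anything charged? No atom on either side of the drawing has a formal charge. And what do you find on the right, in `Fc1ccccc1[C:2]1=[C:4](C(F)(F)F)[C:3]1([F:8])[F:9]`? You find a three-membered ring of C2, C3 and C4, with four bonds at C3, two to fluorine and two to carbon. The link between C2 and C4 is drawn triple on the left and double on the right. No hydrogen stands on any of these three ring atoms. The product holds every atom of both molecules. Barriers are heights above the separated molecules; every structure stays as optimised in the gas phase; a solvent model changes the energy alone; the barriers told here are electronic energies, all at B3LYP-D3(BJ)/def2-SVP. This step has a barrier of 7.4 kcal/mol in a conductor-like polarizable continuum model of acetonitrile and one of 5.7 kcal/mol in the SMD (solvation model based on density) continuum model of acetonitrile, a shift of -1.7 kcal/mol with the change of model. In the class as counted, 95 steps, the shift of the barrier has -1.9 kcal/mol as its median and -2.2 kcal/mol to -1.3 kcal/mol as the span of eight in ten; this step is one of the counted; it lies within that span. Should a further step of the class come up, take 1.9 kcal/mol off its barrier in the conductor-like model of acetonitrile to estimate the one in the SMD model of acetonitrile; the margin on that is 0.6 kcal/mol, the span's greatest distance from the median; the margin is on the shift alone, not on how true either model is. With this step's own numbers the rule reads 7.4 kcal/mol less 1.9 kcal/mol, or 5.5 kcal/mol; the calculation in the SMD model of acetonitrile gives 5.7 kcal/mol; the two lie 0.2 kcal/mol apart, inside the margin; had nothing been taken off, 1.7 kcal/mol would lie between the two. On the same geometries the more reliable ωB97M-V/def2-TZVP puts this step's gas-phase barrier 7.5 kcal/mol higher than B3LYP-D3(BJ)/def2-SVP does.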